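Start with the drawings. The acetyl member is `C/[N+:3]([CH2-:5])=[CH:1]/[C:9](C)=O.C[C:4]#[C:6]CC#N>>C[N:3]1[CH2:5][C:4](C)=[C:6](CC#N)[C@@H:1]1[C:9](C)=O`, and the vinyl member is `C=C/[CH:1]=[N+:3](/C)[CH2-:5].C[C:4]#[C:6]CC#N>>C=C[C@H:1]1[N:3](C)[CH2:5][C:4](C)=[C:6]1CC#N`. Both begin from the same alkyne, with a methyl group on C4 and a cyanomethyl group on C6. The other partner is a chain of three atoms, C1, N3 and C5, with a methyl group and a formal plus charge on N3 and a formal minus charge on the methylene end C5. The one thing changed is the group on C1: an acetyl group in one reaction, a vinyl group in the other. Each of these groups has a double bond that starts one atom out from C1, carbon to oxygen in the acetyl group and carbon to carbon in the vinyl group. The change sits right on a reacting atom. C1-C6 forms. C5-C4 forms. So the atoms C1, N3, C5, C4 and C6 close into a ring of five in the product, with the acetyl or vinyl group as a side group on C1.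

A chemist planning this pair has some plain questions. What does the swap do to the barrier? Where does each reaction end? What happens to the charge at C1, where the group sits, and at C5, at the other end of the chain?

To put numbers on these, energies are given in electronic energy at ωB97M-V/def2-TZVP//B3LYP-D3(BJ)/def2-SVP in the gas phase and a barrier is counted from the separated molecules, unless something else is named. From the acetyl member to the vinyl member the barrier in electronic energy above the separated molecules at ωB97M-V/def2-TZVP//B3LYP-D3(BJ)/def2-SVP in the gas phase goes down by 6.3 kcal/mol, from 5.3 kcal/mol to -1.0 kcal/mol. A second pair of barriers belongs beside these: the barrier in electronic energy above the separated molecules at B3LYP-D3(BJ)/def2-SVP in the gas phase for the acetyl member, 1.6 kcal/mol, is higher than that for the vinyl member, -3.6 kcal/mol.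

Now the two transition states. The acetyl member passes through an s-cis transition state, and in the vinyl member the reacting atoms form a ring of five atoms. Charges are IAO charges and bond orders are Wiberg bond orders in the IAO basis, at B3LYP-D3(BJ)/def2-SVP. In the calculation the transition state is early in both members, and the two members are about the same in the mean share of their change in bond order that the two forming bonds have made, the charge on C6, the charge on C4 and the synchronicity, all at the transition state. Both steps end at the ring with the two new bonds in place, and the reaction energy in electronic energy between the separate, relaxed molecules of the two sides at ωB97M-V/def2-TZVP//B3LYP-D3(BJ)/def2-SVP in the gas phase for the acetyl member, -72.9 kcal/mol, is higher than that for the vinyl member, -84.5 kcal/mol.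

Back to the atoms of the chain. The group stands on C1. What charge sits on that atom at the saddle point? The charge on C1 at the transition state of the vinyl member, -0.13 e, is more positive than that at the transition state of the acetyl member, -0.19 e. The new bond at the other end of the chain is C5-C4. What charge does its atom C5 carry? The charge on C5 at the transition state of the vinyl member, -0.27 e, is more negative than that at the transition state of the acetyl member, -0.21 e.

Does the charge on C5 go along with the barrier here?

In this pair the lower barrier in electronic energy above the separated molecules at ωB97M-V/def2-TZVP//B3LYP-D3(BJ)/def2-SVP in the gas phase goes with the more negative charge on C5 at the transition state.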